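`CC[C@:2](CC(=O)C(F)(F)F)([CH2:3]C)[Se@:1](C)=[O:5]`

Two ethyl groups, a methylene carrying a trifluoroacetyl group, and Se1 are the four substituents of C2 in the reaction drawn as `CC[C@:2](CC(=O)C(F)(F)F)([CH2:3]C)[Se@:1](C)=[O:5]>>CC/[C:2](CC(=O)C(F)(F)F)=[CH:3]\C.C[Se:1][OH:5]`. The step drawn here, read from left to right, is a selenoxide syn elimination. The reactant has Se1 bonded to C2, to a methyl group and to O5, and Se1 is drawn as a stereocentre. One of the two ethyl groups on C2 holds C3 as its methylene carbon, and C3 carries H3, a second hydrogen and a terminal methyl group. One methylene separates C2 from the ketone carbonyl, and the carbonyl carbon bears the trifluoromethyl group. Of the drawn bonds, H3-C3 and C2-Se1 break and H3-O5 forms. H3 passes from C3 to O5. C3-C2 rises to a double bond. One product is an alkene: C2 bears the ethyl group and the methylene of the ketone arm, and C3 bears the methyl group and one hydrogen. The double bond is drawn with that methyl group and the ethyl group on C2 on the same side. The other product is a selenenic acid, in which Se1 is bonded to the methyl group and to O5, and O5 is bonded to the former H3. The selenium-oxygen link, drawn double in the reactant, is drawn single in this product. The geometries are those optimised in the gas phase, and a solvent model enters by single-point energies on them; every barrier here is an electronic energy at B3LYP-D3(BJ)/def2-SVP; as its zero a barrier has the reactant at its lowest located minimum. For this step a barrier of 17.9 kcal/mol in the gas phase stands beside one of 20.5 kcal/mol in a conductor-like polarizable continuum model of acetonitrile; that makes a shift of +2.6 kcal/mol. Taking the 134 counted steps of the class together, the shift of the barrier has +2.1 kcal/mol as its median and +0.8 kcal/mol to +3.0 kcal/mol as the span of eight in ten; this step, itself counted, lies within that span. When a further step of the class is taken up, the class's rule gives that step's barrier in the conductor-like model of acetonitrile as the one in the gas phase plus 2.1 kcal/mol, the margin being 1.3 kcal/mol (so far does the span reach from its median); that margin is on the change of medium alone; the margin of this class is larger than half of its median shift (1.3 kcal/mol against 2.1 kcal/mol): in eight of ten counted steps the barrier shifts the same way, by +0.8 kcal/mol at one end and +3.0 kcal/mol at the other. On the present step 17.9 kcal/mol plus 2.1 kcal/mol comes out at 20.0 kcal/mol, and the calculation in the conductor-like model of acetonitrile has 20.5 kcal/mol; the two lie 0.5 kcal/mol apart, inside the margin; the barrier in the gas phase, left as it is, lies 2.6 kcal/mol from the value computed in the conductor-like model of acetonitrile. B3LYP-D3(BJ)/def2-SVP puts this step's gas-phase barrier too low: on the same geometries ωB97M-V/def2-TZVP gives 26.2 kcal/mol.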